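Made and broken in `CC(C)/[CH:1]=[S+:9]/[O-:7].CC(=O)[C:3]#[CH:2]>>CC(=O)[C:3]1=[CH:2][C@H:1](C(C)C)[S:9][O:7]1`: two bonds to make, C1-C2 and O7-C3, and none to break outright. As drawn, from left to right, this step is a 1,3-dipolar cycloaddition of a sulfine (a thiocarbonyl oxide) to an alkyne.

The left-hand molecule is `CC(C)/[CH:1]=[S+:9]/[O-:7]`, with four carbons in all. Its C1 carries one hydrogen and an isopropyl group and is joined to S9 by a double bond. S9 carries a formal positive charge and is joined by a single bond to O7, which carries a formal negative charge. These three atoms make a chain, C1, S9, O7, with S9 in the middle and a carbon and an oxygen at the two ends.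

The right-hand molecule is `[CH:2]#[C:3]C(C)=O`, a terminal alkyne. C2 is the end carbon and carries one hydrogen. C3 is the inner carbon and carries an acetyl group. The triple bond between these two carbons is the only one in the molecule, and the carbonyl of the acetyl group stays as drawn on both sides of the arrow.

The two ends of the chain go to the two carbons of the alkyne. C1 pairs with the end carbon C2, and O7 pairs with C3, the carbon with the acetyl group. S9 takes no new partner. The double bond C1-S9 drops to a single bond, and the triple bond C2-C3 drops to a double bond.

What is new in `CC(=O)[C:3]1=[CH:2][C@H:1](C(C)C)[S:9][O:7]1` is a five-membered ring of C1, C2, C3, O7 and S9, with no formal charges left. C1 now bears its hydrogen, its isopropyl group, S9 and C2, and is a stereocentre, drawn with one configuration. C3 bears the acetyl group and O7.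

Counted from the separated molecules; in this class two molecules meet at the saddle point; all at B3LYP-D3(BJ)/def2-SVP in the gas phase, the geometries and harmonic frequencies too. Added here is the change in zero-point energy, the energy that a molecule's vibrations keep even at absolute zero. In electronic energy 5.9 kcal/mol, with zero-point energy 6.9 kcal/mol: this reaction's correction comes to +1.0 kcal/mol. 615 reactions of the class are counted: their median correction is +1.0 kcal/mol, and four of five run from +0.7 kcal/mol to +1.3 kcal/mol. A margin of 0.3 kcal/mol around the electronic barrier plus 1.0 kcal/mol took in at least four in five of these reactions: keep it for a further reaction. 5.9 kcal/mol plus 1.0 kcal/mol makes 6.9 kcal/mol; computed: 6.9 kcal/mol; the gap, 0.0 kcal/mol, lies inside the margin. Oxidised sulfur needs a larger basis than def2-SVP. With the geometries unchanged, a better level, ωB97M-V/def2-TZVP, gives this step an electronic barrier of 17.3 kcal/mol.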